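Student: For `C=C[N:9]=[N+:3]=[N-:8].C[C:2]([N+](=O)[O-])=[CH2:5]>>C=C[N:9]1[N:3]=[N:8][C@@:2](C)([N+](=O)[O-])[CH2:5]1`, how much of the bond change has happened at the saddle point, and where does that put this step among steps of its kind?

Tutor: Start with the bonds that have to be made and broken. N9-C5 has to form and N8-C2 has to form, so two new bonds join the two molecules. C5-C2 drops to a single bond. N3-N8 is drawn as a double bond on each side of the arrow. No bond is lost outright, and the two molecules end up as one.

Now put names to those atoms. The two reactants are `C=CN=[N+]=[N-]` and `C=C(C)[N+](=O)[O-]`, and the product is `C=CN1C[C@](C)([N+](=O)[O-])N=N1`. As drawn, from left to right, this step is a 1,3-dipolar cycloaddition of an azide to an alkene.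

Let us walk along the azide. Its chain runs N9, N3, N8, with a formal positive charge on N3 and a formal negative charge on N8. N9 carries an ethenyl group, and N8 carries nothing else at all. The carbon-carbon double bond of that ethenyl group is a bystander as drawn: it stands unchanged in the product, now on a ring nitrogen.

Then the alkene. C5 is a methylene end with its two hydrogens and no other group. C2 carries a methyl group and a nitro group, the latter bound through its nitrogen. The two reacting carbons therefore differ in what they bear, and the drawn product tells us which way round the partners meet: N9, the nitrogen with the ethenyl group, ends up on C5, and N8, the bare end of the chain, ends up on C2.

Read the product the same way. It holds a five-membered ring of three nitrogens and two carbons. C2 now has four neighbours other than hydrogen: N8, C5, the methyl carbon and the nitro nitrogen, and it is drawn with one defined configuration. C5 sits between C2 and N9 and keeps its two hydrogens. N9 carries three single bonds, to the ethenyl group, to N3 and to C5, while N3 and N8 are joined by a double bond. The nitro group and the methyl group keep their own bonds as drawn.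

How far a bond has come means the share that it has made of its change in Wiberg bond order between the path's two ends; energies are electronic, at B3LYP-D3(BJ)/def2-SVP, in the gas phase, counted from the complex of the two partners. The barrier comes to 18.4 kcal/mol, the reaction energy to -19.8 kcal/mol. At the saddle point N9-C5 measures 2.06 Å (bond order 0.38) and N8-C2 measures 2.23 Å (bond order 0.29). The 434 steps of its class, computed alike, have a median of 35% for how far the two forming bonds have come at the saddle point, and eight of ten lie between 26% and 39%; here it is 34% on the mean: this step lies inside that span. Halved at the median of their reaction energies, -21.0 kcal/mol, these steps show a median of 34% at the saddle points of the more downhill half and of 37% in the other half: in this class the bonds have come less far at the saddle points of the more downhill steps; this step is of the less downhill half. Beside two other classes computed alike, from the most downhill on, each with its median reaction energy and the median of how far the bonds have come at its saddle points: 67 steps of the kind an allylboration of an aldehyde: -36.4 kcal/mol, 38%; this step's own class, 434 steps: -21.0 kcal/mol, 35%; 152 steps of the kind a [1,5]-sigmatropic shift of a silyl group around a cyclopentadiene ring: +1.4 kcal/mol, 51%.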